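I begin with what the forecaster could see. It had the structures, the bonds that change, the level, the medium and the question. It had no number of the calculation. I look at the same drawing: `COC[C:8](=[O:1])[SiH3:9]>>COC[C:8][O:1][SiH3:9]`. On the left, C8 carries O1 by a double bond, Si9 by a single bond, and a methoxymethyl chain. The ether oxygen of that chain stands one carbon away from C8. On the right, Si9 is bonded to O1, and C8 keeps two neighbours: O1 and the chain. So Si9-O1 is a new bond, Si9-C8 breaks, and C8-O1 drops to a single bond. As drawn, from left to right, this step is a 1,2-shift of silicon from carbon to oxygen in an acylsilane.

I give the forecaster's reasoning next. The forecaster pictured silicon partly bonded to C8 and O1 at once. The forecaster thought the silicon-oxygen bond a strong gain. It reasoned that losing the carbonyl double bond and making a divalent C8 would cost still more. It concluded that the product should lie above the reactant. It reasoned that the transition state should therefore resemble the product. The forecaster concluded that the saddle point should be late. It expected Si9-C8 to be stretched beyond its normal length. It also expected Si9-O1 to be shortened toward its final value. The forecaster reasoned that the bridging geometry and the poorly relieved electron deficiency at C8 would make for a barrier of the kind that calls for thermal rearrangement conditions. It guessed one figure for that barrier and one length for each of these two bonds.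

Now I turn to the calculation. I fix its terms before any energy.

Energies are given in free energy (harmonic, 1 M) at ωB97M-V/def2-TZVP//B3LYP-D3(BJ)/def2-SVP in the gas phase, unless something else is named, and a barrier is counted from the reactant at its lowest located minimum.

How high is the climb? The computed answer is a 31.9 kcal/mol barrier in free energy (harmonic, 1 M) above the reactant at its lowest located minimum at ωB97M-V/def2-TZVP//B3LYP-D3(BJ)/def2-SVP in the gas phase. The blind forecast of 32.0 kcal/mol for the barrier in free energy (harmonic, 1 M) above the reactant at its lowest located minimum at ωB97M-V/def2-TZVP//B3LYP-D3(BJ)/def2-SVP in the gas phase was 0.1 kcal/mol too high, which counts as a hit.

Next I take the two sides of the step. The two sides as drawn come with a reaction energy of 31.3 kcal/mol in free energy (harmonic, 1 M) between the separate, relaxed molecules of the two sides at ωB97M-V/def2-TZVP//B3LYP-D3(BJ)/def2-SVP in the gas phase.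

I move on to geometry, and I take the bond that breaks. The path starts from an Si9-C8 distance of 1.96 Å at the reactant end of the path. The optimised saddle structure has an Si9-C8 distance of 2.05 Å at the transition state. The forecast of 2.25 Å for Si9-C8 was 0.20 Å too long.

I take the bond that forms. Here the computed structure has an Si9-O1 distance of 1.83 Å. The forecast of 1.95 Å for Si9-O1 was 0.12 Å too long, which counts as a hit. The path closes with an Si9-O1 distance of 1.73 Å at the product end of the path.

That settles the lengths. Bond orders and charges come next.

Bond orders are Wiberg bond orders in the IAO basis and charges are IAO charges, at B3LYP-D3(BJ)/def2-SVP.

I read the bonds one by one. The structure carries Si9-O1 with a bond order of 0.44 at the transition state and Si9-C8 with a bond order of 0.49, next to C8-O1 with a bond order of 1.60.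

What about the atoms that carry the shift? Silicon goes from 0.54 e on Si9 at the reactant end of the path to 0.81 e on Si9 at the transition state. The oxygen goes from -0.36 e on O1 at the reactant end of the path to -0.46 e on O1 at the transition state.

How do the bonds move along the path? Along the path the bonds change in one stage. How far have they come at the saddle point? Si9-O1 stands at 61% of its change in bond order at the transition state. Si9-C8 stands at 48% of its change in bond order. The two forming and breaking bonds have made 54% of their change in bond order on average. The calculation also gives a synchronicity of 0.88 at the transition state.

The blind forecast that the transition state would be late does not hold: the saddle point is central.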